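How high a barrier separates these two structures?

The step runs `c1coc([C:9]#[N+:8][N-:4][C:7]2=[C:6]([CH3:2])CCC2)c1>>c1coc(/[CH:9]=[N:8]/[N:4]=[C:7]2/CCC[C:6]2=[CH2:2])c1`. The step drawn here, read from left to right, is a [1,6] shift of hydrogen from a methyl group, cis to the dipole on the far carbon of the vinyl group, to the nitrile carbon of an N-vinyl nitrile imine, giving an azine. This shift is one of two rival steps of this nitrile imine, and this calculation does not show it to beat the other, ring closure to a 4H-pyrazole.

Which bonds have to change? H2 sits on C2, the methyl carbon on C6, and in the product it sits on C9. H2-C2 breaks and H2-C9 forms. Between those two carbons the drawn bonds shift along the chain: C2-C6 rises to a double bond, C6-C7 drops to a single bond, C7-N4 rises to a double bond and N8-C9 drops to a double bond. N4-N8 is drawn single on both sides. The reactant holds a five-membered carbon ring and a furan ring. C6 and C7 belong to the carbon ring, and C9 carries the furan ring. N8 bears the formal positive charge and N4 the negative one.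

How far does the saddle point hold H2 from its two carbons? The two ends of the path have an H2-C2 distance of 1.10 Å at the reactant end of the path and an H2-C9 distance of 1.10 Å at the product end of the path. The optimised transition state, with a single imaginary frequency of 1335i cm-1, shows H2-C9 at 1.36 Å and H2-C2 at 1.36 Å at the transition state.

How far has each of these two bonds come? Here, charges are IAO charges and bond orders are Wiberg bond orders in the IAO basis, at B3LYP-D3(BJ)/def2-SVP. The transition state carries an H2-C2 bond order of 0.47 at the transition state and an H2-C9 bond order of 0.44. H2-C2 has covered 50% of the way to its product bond order, and H2-C9 has covered 48% of the way to its product bond order. At the transition state, H2-C2 and H2-C9 are about equally far along.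

Does H2 carry charge with it across the gap? The calculation places a charge of 0.13 e on H2 at the reactant end of the path and a charge of 0.13 e on H2 at the transition state.

And the heavy-atom chain between C2 and C9? The saddle point has a C7-N4 bond order of 1.30, an N4-N8 bond order of 1.40 and an N8-C9 bond order of 1.82.

Where does this structure stand between reactant and product? This is a central transition state, and the path runs in one stage.

How high is the climb to it? Unless something else is named, an energy here is a free energy (harmonic, 1 atm) at ωB97M-V/def2-TZVP on geometries from B3LYP-D3(BJ)/def2-SVP in the gas phase and a barrier is counted from the reactant at its lowest located minimum. For this hydrogen shift the calculation arrives at a barrier of 27.1 kcal/mol above the reactant at its lowest located minimum, in free energy (harmonic, 1 atm) at ωB97M-V/def2-TZVP//B3LYP-D3(BJ)/def2-SVP in the gas phase.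

Where does the step end? Its end point carries a reaction energy of -25.4 kcal/mol between the reactant and the product, each at its lowest located minimum, in free energy (harmonic, 1 atm) at ωB97M-V/def2-TZVP//B3LYP-D3(BJ)/def2-SVP in the gas phase.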